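One reactant, `N[CH2:7]/[N:9]=[CH:5]\O`, carries an amino group on C7, the saturated carbon that also holds H7. C7 is joined to N9, and N9 is doubly bonded to C5, which bears the hydroxyl group. The other reactant, `[CH2:3]=[NH:6]`, is a bare imine in which the methylene carbon C3 is doubly bonded to N6. The labelled equation is `N[CH2:7]/[N:9]=[CH:5]\O.[NH:6]=[CH2:3]>>N/[CH:7]=[N:9]\[CH:5](O)[CH2:3][NH2:6]`. Two bonds form: C5-C3 is the new carbon-carbon bond, and N6-H7 is the new bond to hydrogen. One bond, C7-H7, breaks. As drawn, C7-N9 rises to a double bond. C5-N9 drops to a single bond, and C3-N6 drops to a single bond. The atoms H7, C7, N9, C5, C3 and N6 close a ring of six atoms at the transition state, and the product is `N/C=N\C(O)CN`.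

From the structures one would expect a cyclic transfer of a hydrogen coupled to carbon-carbon bond formation. The forecaster reasoned that the amino group on C7 should ease the departure of H7 and support the developing C7-N9 double bond. It reasoned that the hydroxyl group should add electron density at C5 (probably a mistake, as that group's π donation mainly enriches N9), and that the barrier should therefore come out somewhat under that of an all-carbon analogue. The forecaster mistook C5 for the nucleophilic end of the C5-N9 double bond, though that end is N9, and thought that C5 would attack C3 as a nucleophile attacks an electrophile, so that C5-C3 would change before C7-H7. The hydrogen was expected to move once charge had built up on N6. The forecaster assumed that both events would pass over one saddle point with no intermediate between them, and that this saddle point would lie about midway along the path.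

Two conventions come before the numbers: bond orders are Wiberg bond orders in the IAO basis, and energies are given in electronic energy at B3LYP-D3(BJ)/def2-SVP in the gas phase, unless something else is named, and a barrier is counted from the complex of the two partners. The place to look at the reactant end of the path is the gap between C5 and C3 and the position of H7 between C7 and N6: 1% into the stretch of the path in which the bonds change, the electronic energy at B3LYP-D3(BJ)/def2-SVP in the gas phase stands at 8.5 kcal/mol above the complex of the two partners; C5-C3 is 2.64 Å long (bond order 0.03), N6-H7 is 1.99 Å long (0.05), C7-H7 is 1.11 Å long (0.88). What to watch next is the hydrogen, and beside it the carbon-carbon distance. Near the middle, 50% into that stretch the energy stands at 31.7 kcal/mol; C5-C3 is 2.27 Å long (bond order 0.34), N6-H7 is 1.13 Å long (0.67), C7-H7 is 1.62 Å long (0.23). As to where the saddle point stands, the transition state comes at 46% of the stretch of the path in which the bonds change. The blind forecast that the transition state would be central holds: judged by how far the bond changes have come, the transition state is central. On the sequence of the heavy-atom bond and the hydrogen transfer, along the path N6-H7 changes before C5-C3. The blind forecast that C5-C3 would change before C7-H7 along the path does not hold: along the path C7-H7 changes before C5-C3. Regarding the number of stages, the forecast that the path would run in one stage holds: along the path the bonds change in one stage. How high is the top of the path? The computed profile has a barrier of 32.3 kcal/mol in electronic energy above the complex of the two partners at B3LYP-D3(BJ)/def2-SVP in the gas phase. A single-point energy on the same geometries yields a barrier of 38.8 kcal/mol in electronic energy above the complex of the two partners at ωB97M-V/def2-TZVP//B3LYP-D3(BJ)/def2-SVP in the gas phase. For the height of the climb, the blind forecast of 28.0 kcal/mol for the barrier in electronic energy above the complex of the two partners at B3LYP-D3(BJ)/def2-SVP in the gas phase lies 4.3 kcal/mol under the calculated value.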